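`COC(=O)C[S@:3](=O)[O:6][CH2:4][C:8]#[C:9]C`

A ring of five reacting atoms, S3, O6, C4, C8 and C9, carries the bond changes at the transition state of this step: `COC(=O)C[S@:3](=O)[O:6][CH2:4][C:8]#[C:9]C>>COC(=O)C[S:3](=O)([C:9](C)=[C:8]=[CH2:4])=[O:6]`. As drawn, from left to right, this step is a [2,3] rearrangement of a propargyl sulfinate to an allenyl sulfone. In the drawn reactant, O6 joins S3 to C4, and C8 is triply bonded to C9, which bears a methyl group. Across the step, C9-S3 forms and C4-O6 breaks. C8-C4 rises to a double bond, O6-S3 rises to a double bond, and C9-C8 is drawn double in the product. All of this passes through one saddle point, yet its height can be quoted in several ways. How high is the barrier? Where does it stand in each kind of energy? What becomes of it when the geometries stay fixed and the level of the energy changes?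

As a convention for what comes next, unless something else is named, an energy here is an electronic energy at ωB97M-V/def2-TZVP on geometries from B3LYP-D3(BJ)/def2-SVP in the gas phase and a barrier is counted from the reactant at its lowest located minimum. On that footing, the step has a barrier of 34.8 kcal/mol above the reactant at its lowest located minimum, in electronic energy at ωB97M-V/def2-TZVP//B3LYP-D3(BJ)/def2-SVP in the gas phase.

Now the kinds of energy, taken in turn from the bare electronic energy. Next comes a barrier of 33.3 kcal/mol above the reactant at its lowest located minimum, in electronic energy with zero-point energy at ωB97M-V/def2-TZVP//B3LYP-D3(BJ)/def2-SVP in the gas phase. Then comes a barrier of 33.0 kcal/mol above the reactant at its lowest located minimum, in enthalpy at ωB97M-V/def2-TZVP//B3LYP-D3(BJ)/def2-SVP in the gas phase. The free energy of activation is the free-energy difference between the transition state and the reactant, and it is the quantity that enters the rate constant. The harmonic treatment gives a barrier of 34.0 kcal/mol above the reactant at its lowest located minimum, in free energy (harmonic, 1 atm) at ωB97M-V/def2-TZVP//B3LYP-D3(BJ)/def2-SVP in the gas phase. The low modes treated after Grimme give a barrier of 33.6 kcal/mol above the reactant at its lowest located minimum, in free energy (low modes after Grimme, 1 atm) at ωB97M-V/def2-TZVP//B3LYP-D3(BJ)/def2-SVP in the gas phase. The standard state comes at the end of the series. The harmonic route reaches a barrier of 34.0 kcal/mol above the reactant at its lowest located minimum, in free energy (harmonic, 1 M) at ωB97M-V/def2-TZVP//B3LYP-D3(BJ)/def2-SVP in the gas phase. The low-mode route reaches a barrier of 33.6 kcal/mol above the reactant at its lowest located minimum, in free energy (low modes after Grimme, 1 M) at ωB97M-V/def2-TZVP//B3LYP-D3(BJ)/def2-SVP in the gas phase.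

The same series can be read as shifts at the level of the geometries. There, going from electronic energy to electronic energy with zero-point energy at B3LYP-D3(BJ)/def2-SVP in the gas phase lowers the barrier, counted from the reactant at its lowest located minimum, by 1.5 kcal/mol. For the enthalpy, going from electronic energy to enthalpy at B3LYP-D3(BJ)/def2-SVP in the gas phase lowers the barrier, counted from the reactant at its lowest located minimum, by 1.8 kcal/mol. For the harmonic free energy, going from electronic energy to free energy (harmonic, 1 atm) at B3LYP-D3(BJ)/def2-SVP in the gas phase moves the barrier, counted from the reactant at its lowest located minimum, by 0.8 kcal/mol: the two values count as about the same. With the standard state changed, going from electronic energy to free energy (harmonic, 1 M) at B3LYP-D3(BJ)/def2-SVP in the gas phase moves the barrier, counted from the reactant at its lowest located minimum, by 0.8 kcal/mol: the two values count as about the same. Turning to the low modes, going from electronic energy to free energy (low modes after Grimme, 1 atm) at B3LYP-D3(BJ)/def2-SVP in the gas phase lowers the barrier, counted from the reactant at its lowest located minimum, by 1.2 kcal/mol. With the standard state changed here too, going from electronic energy to free energy (low modes after Grimme, 1 M) at B3LYP-D3(BJ)/def2-SVP in the gas phase lowers the barrier, counted from the reactant at its lowest located minimum, by 1.2 kcal/mol.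

The level of theory is the remaining variable in this case. One set of structures, the saddle point and the minima on both sides as optimised at B3LYP-D3(BJ)/def2-SVP, gives a barrier in electronic energy above the reactant at its lowest located minimum in the gas phase of 35.8 kcal/mol at B3LYP-D3(BJ)/def2-SVP, 41.7 kcal/mol at M06-2X/6-31G(d), 29.3 kcal/mol at PBE0-D3(BJ)/def2-TZVP, 34.3 kcal/mol at ωB97X-D/def2-TZVP and 34.8 kcal/mol at ωB97M-V/def2-TZVP. Set against the level of the geometries, going from B3LYP-D3(BJ)/def2-SVP to M06-2X/6-31G(d)//B3LYP-D3(BJ)/def2-SVP, in electronic energy in the gas phase, raises the barrier, counted from the reactant at its lowest located minimum, by 5.9 kcal/mol. In the same comparison, going from B3LYP-D3(BJ)/def2-SVP to PBE0-D3(BJ)/def2-TZVP//B3LYP-D3(BJ)/def2-SVP, in electronic energy in the gas phase, lowers the barrier, counted from the reactant at its lowest located minimum, by 6.5 kcal/mol. The final comparison is with one further level: going from B3LYP-D3(BJ)/def2-SVP to ωB97X-D/def2-TZVP//B3LYP-D3(BJ)/def2-SVP, in electronic energy in the gas phase, lowers the barrier, counted from the reactant at its lowest located minimum, by 1.5 kcal/mol.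

What remains is where the step leads. The path closes with a -1.2 kcal/mol reaction energy between the minima at the two ends of the path, in electronic energy at B3LYP-D3(BJ)/def2-SVP in the gas phase. The step has a -13.1 kcal/mol reaction energy between the minima at the two ends of the path, in electronic energy at ωB97M-V/def2-TZVP//B3LYP-D3(BJ)/def2-SVP in the gas phase.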